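At the reactant end of the path, before any bond has started to change, the molecule is the one on the left of this reaction: `C/[CH:2]=[CH:7]/[CH2:9][SiH2:5]c1ccc(C#N)cc1>>C[C@@H:2]([CH:7]=[CH2:9])[SiH2:5]c1ccc(C#N)cc1`. As drawn, from left to right, this step is a 1,3-silyl shift of an allylsilane.

Read along its chain, the reactant `C/[CH:2]=[CH:7]/[CH2:9][SiH2:5]c1ccc(C#N)cc1` starts with a methyl group on C2. C2 carries one hydrogen and is doubly bonded to C7, and that double bond is drawn trans. C7 carries one hydrogen and is singly bonded to C9, a methylene carbon. C9 is bonded to the silicon atom Si5. Si5 bears two hydrogens and a benzene ring, and the ring has a cyano group on the carbon opposite the one attached to silicon.

The product `[CH2:9]=[CH:7][C@H:2](C)[SiH2:5]c1ccc(C#N)cc1` has the same atoms, connected differently. Si5 now stands on C2, with its two hydrogens and its cyano-substituted ring unchanged. C2 bears four different groups: a hydrogen, the methyl group, Si5 and C7. It is thus a stereocentre, drawn here with one configuration. C7 still carries its one hydrogen, and C9 is now a terminal methylene end, so a vinyl group sits on C2.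

Two bonds at silicon make up the step's forming and breaking: Si5-C2 forms and Si5-C9 breaks. Within the three-carbon unit, C9-C7 rises to a double bond and C7-C2 drops to a single bond. The chain C2, C7, C9 stays connected throughout, and C7, its middle atom, is bonded to silicon in neither structure. Silicon therefore moves from one end of this unit to the other. No hydrogen changes its atom, and the methyl group stays on C2. The reacting atoms are thus Si5 and the three carbons, with a methyl group on C2 at one end of the unit and two hydrogens on C9 at the other.

At B3LYP-D3(BJ)/def2-SVP in the gas phase: electronic energies, counted from the minimum at the reactant end of the path; a bond's progress is the share made of its change in Wiberg bond order between the path's two ends. This step's barrier is 48.1 kcal/mol and its reaction energy +3.4 kcal/mol. At the saddle point Si5-C2 measures 2.28 Å (bond order 0.29) and Si5-C9 measures 2.33 Å (bond order 0.27). 52%: so far, on the mean, the two forming and breaking bonds have come at the saddle point; over 45 steps of the class, computed alike, the median is 52%, and the middle eight tenths run from 50% to 54%: this step lies inside that span. Cut in two at their median reaction energy, +4.2 kcal/mol, these steps part so: the less uphill half has its saddle points at a median of 51%, the other half at 53%: in this class the bonds have come less far at the saddle points of the less uphill steps; this step is of the less uphill half. Over 116 classes computed alike the classes' saddle points lie at a median of 27% in the most downhill third of the classes, by their median reaction energies (-107.7 kcal/mol to -31.9 kcal/mol), of 40% in the middle third and of 51% in the third at the uphill end (-6.0 kcal/mol to +37.8 kcal/mol); this step's class, at +4.2 kcal/mol, stands in the last third; for related steps textbooks know this direction, the more downhill the earlier the saddle point, as the Hammond postulate. Of every 100 steps of this step's class 0 have the bond in Si5-C2's place further along at the saddle point, 100 the one in Si5-C9's place, and in 0 the two are level or no call can be made; in this step Si5-C9 is the further along. Within 2 points of the median of this step's class: there lie eight of ten or more of its steps, and so much a next step of the class has to allow for; less far the less uphill that next step is.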